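`CC(C)(C)O[C:5](=[CH2:2])[CH2:8][Se@@:9](C)=[O:1]>>CC(C)(C)O[C:5]([CH2:2][O:1][Se:9]C)=[CH2:8]`

`COc1ccc([C:5](=[CH2:2])[CH2:8][Se@@:9](C)=[O:1])cc1>>COc1ccc([C:5]([CH2:2][O:1][Se:9]C)=[CH2:8])cc1`

The pair shown is made of two reactions of a single class: each time, from left to right as drawn, a [2,3]-sigmatropic rearrangement of an allylic sulfoxide or selenoxide (the Mislow-Evans type).

The same five atoms carry the change in the tert-butoxy member and the 4-methoxyphenyl member: C2, C5, C8, Se9 and O1. On the left-hand side of each reaction stands an open-chain molecule in which C5 bears a methylene end, C2, through a double bond and a methylene group, C8, through a single bond; C8 is bonded to Se9, and Se9 carries a methyl group and a doubly bonded oxygen, O1. On the right-hand side stands an isomer of that molecule, in which C2 is bonded to O1, O1 to Se9, and C8 is the methylene end on C5. The C2-O1 bond is new on the right-hand side, and the C8-Se9 bond is gone. C5-C8 rises to a double bond, C2-C5 drops to a single bond, and Se9-O1 drops to a single bond. The one changed group stands on C5 on both sides, on an atom whose bonds change and next to C2 and C8. In the tert-butoxy member it is joined to C5 through its oxygen; in the 4-methoxyphenyl member it is joined through a ring carbon, with the methoxy group further off, at the ring position opposite that carbon.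

The structures of reactants and products were optimised once, at B3LYP-D3(BJ)/def2-SVP, and their harmonic frequencies come from that level too; a reaction energy is, for both members, the difference between the reactant and the product, each at its lowest located minimum, left-hand side subtracted from right-hand side; lower means more negative or less positive, and a lower member is named only where the two differ by more than 1.0 kcal/mol; neither the level nor the medium changes: each number is a reaction energy at B3LYP-D3(BJ)/def2-SVP in the gas phase; each free energy is that of ideal gases at 1 atm and 298.15 K. The reaction energies in electronic energy are -16.8 kcal/mol (the tert-butoxy member) and -18.4 kcal/mol (the 4-methoxyphenyl member): the 4-methoxyphenyl member is lower in reaction energy by 1.6 kcal/mol. For the reaction energy in free energy the calculation returns -16.3 kcal/mol for the tert-butoxy member and -16.9 kcal/mol for the 4-methoxyphenyl member; the two differ by 0.6 kcal/mol: too close to call. The 4-methoxyphenyl member's reaction energy less the tert-butoxy member's equals the energy of an exchange on paper, in which the 4-methoxyphenyl member's reaction runs forwards and the tert-butoxy member's backwards. The shifts from electronic energy to free energy are +0.5 kcal/mol (the tert-butoxy member) and +1.5 kcal/mol (the 4-methoxyphenyl member): the difference goes from -1.6 kcal/mol to -0.6 kcal/mol, a change of 1.0 kcal/mol. Within the class (66 counted pairs from 59 reactions), by size, reaction energies shift by 0.5 kcal/mol in the median and differences change by 0.5 kcal/mol; eight in ten differences change by no more than 0.9 kcal/mol; a lower member is named in electronic energy in 39 pairs; in free energy that member stays lower in 33, gives way in none, and the call is too close in 6; this pair is one of the pairs counted for the class. In the case of one more pair from this class, carry the difference in electronic energy over unchanged; eight times out of ten the difference in free energy lies within 0.9 kcal/mol of that; the lower member stays the lower in 33 of 39 pairs that can be ranked; single reaction energies are shifted no more than differences in this class: 0.5 kcal/mol against 0.5 kcal/mol in the median; the accuracy of the harmonic treatment is not what these counts test. Carried over unchanged, this pair's difference would be off by 1.0 kcal/mol, outside the 0.9 kcal/mol allowed; the ranking that can be given in electronic energy, with the 4-methoxyphenyl member lower, is too close to call in free energy.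

How often such an estimate holds was counted on some computed cases of the class; for further cases it may hold less often.

B3LYP-D3(BJ)/def2-SVP puts the electronic reaction energies too low: on the same geometries ωB97M-V/def2-TZVP gives -12.8 kcal/mol for the tert-butoxy member and -13.6 kcal/mol for the 4-methoxyphenyl member.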